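`CC[N:6]=[N+:8]=[N-:5].N#C[C:9](C#N)=[CH2:1]>>CC[N:6]1[N:8]=[N:5][C:9](C#N)(C#N)[CH2:1]1`

`C[Si](C)(C)[N:6]=[N+:8]=[N-:5].N#C[C:9](C#N)=[CH2:1]>>C[Si](C)(C)[N:6]1[N:8]=[N:5][C:9](C#N)(C#N)[CH2:1]1`

The pair shown is made of two reactions of a single class: each time, from left to right as drawn, a 1,3-dipolar cycloaddition of an azide to an alkene.

Both reactions have the same alkene on the left-hand side: C9 carries two cyano groups, and C1 is a methylene end. Beside it stands an azide, a chain of three nitrogens in the sequence N6, N8, N5, with a formal positive charge on N8 and a formal negative charge on N5. The right-hand side of each reaction is one molecule, a five-membered ring of N6, N8, N5, C9 and C1 that carries no formal charges. This ring holds two bonds that the left-hand side lacks: the new bonds N6-C1 and N5-C9. Each of C1-C9 and N6-N8, double on the left-hand side, drops to a single bond.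

The one group changed from one member to the other stands on N6: an ethyl group in the ethyl member, a trimethylsilyl group in the trimethylsilyl member. On the left-hand side it sits on an end of the azide chain, directly on an atom whose bonds change. On the right-hand side it sits on that same atom, now a ring member bonded to C1 and N8. The atom attached to N6 is a methylene carbon in the ethyl member and, in the trimethylsilyl member, a silicon bearing three methyl groups.

Reaction energies are ranked with their signs, the more negative being the lower, and not ranked at 1.0 kcal/mol or less apart; one definition serves both members: right-hand side less left-hand side, taken between the separate, relaxed molecules of the two sides; reactants and products keep the structures optimised at B3LYP-D3(BJ)/def2-SVP, at whichever level their energy is computed; what is compared throughout is the electronic reaction energy in the gas phase.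

Taken at M06-2X/def2-TZVP, the reaction energy is -19.0 kcal/mol in the ethyl member's case and -12.4 kcal/mol in the trimethylsilyl member's; the difference comes to 6.6 kcal/mol, and the lower value belongs to the ethyl member.

At ωB97M-V/def2-TZVP the ethyl member shows a reaction energy of -22.7 kcal/mol, the trimethylsilyl member one of -16.3 kcal/mol; the ethyl member's reaction energy is the lower of the two, by 6.4 kcal/mol.

Run the trimethylsilyl member's reaction forwards and the ethyl member's backwards, on paper: the energy of that exchange is the trimethylsilyl member's reaction energy less the ethyl member's.

The step from M06-2X/def2-TZVP to ωB97M-V/def2-TZVP changes the reaction energy of the ethyl member by -3.7 kcal/mol and that of the trimethylsilyl member by -3.9 kcal/mol: the difference goes from +6.6 kcal/mol to +6.4 kcal/mol, a change of 0.2 kcal/mol.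

In this class, where 837 pairs of 758 reactions are counted, this change of level shifts a reaction energy by 3.3 kcal/mol and the difference within a pair by 0.2 kcal/mol, median sizes; in eight pairs out of ten the difference changes by at most 0.4 kcal/mol; of 538 pairs with a lower member at M06-2X/def2-TZVP, that member is still the lower at ωB97M-V/def2-TZVP in 514, the other one in none, and the call is too close in 24; the pairs counted for the class include this pair.

Given a further pair from this class, take the difference as it stands at M06-2X/def2-TZVP and use that value at ωB97M-V/def2-TZVP: eight pairs out of ten stay within 0.4 kcal/mol; in 514 of the 538 ranked pairs the lower member stays the same; a difference changes by 0.2 kcal/mol in the median, a reaction energy on its own shifts by 3.3 kcal/mol: at least twice as much; whether either level is right in itself, these counts do not say.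

Held against that rule, this pair's difference changes by 0.2 kcal/mol, within the rule's 0.4 kcal/mol; the ethyl member stays the lower member, at M06-2X/def2-TZVP and at ωB97M-V/def2-TZVP.

How often such an estimate holds was counted on some computed cases of the class; for further cases it may hold less often.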